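The forecaster could see the structures, the bonds that change, the level and the medium; it could see no number of the calculation. The step as drawn is `C/[C:8](=[CH:9]/[C:7](C(F)(F)F)=[O:2])[O:1][C:3](=O)C1OCCO1>>C[C:8](/[CH:9]=[C:7](/C(F)(F)F)[O:2][C:3](=O)C1OCCO1)=[O:1]`. The step drawn here, read from left to right, is a 1,5-shift of an acyl group between the two oxygens of an enol ester of a 1,3-dicarbonyl compound.

On the left, C3 of the ester group is bonded to O1, and O2 is the ketone oxygen on C7, the carbon that bears the trifluoromethyl group. C8, which bears the methyl group, is linked to C7 through C9. O2-C3 forms and O1-C3 breaks. C8-O1 and C7-C9 rise to double bonds, while O2-C7 and C9-C8 drop to single bonds.

The forecaster pictured one transition state with C3 partially bonded to both oxygens and close to tetrahedral. The forecaster reasoned that the trifluoromethyl group would destabilize the carbonyl at C7 and that a carbonyl at C8 beside the methyl group would sit more comfortably. The forecaster concluded that the step would run downhill and that the transition state would be early. The forecaster thought that the electron-poor oxygen O2 would be a weak nucleophile. The forecaster judged that C3 would be electrophilic enough and that the conjugated bridge would preorganize the geometry. From these points the forecaster inferred a figure for the barrier. Both partial bonds at C3 were expected to be long, with the forming bond longer than the breaking one.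

The first question is the height of the step. What follows is electronic energy with zero-point energy at ωB97M-V/def2-TZVP on geometries from B3LYP-D3(BJ)/def2-SVP in the gas phase wherever nothing else is named, with each barrier counted from the reactant at its lowest located minimum. For the shift drawn here the calculation gives a barrier of 14.1 kcal/mol in electronic energy with zero-point energy above the reactant at its lowest located minimum at ωB97M-V/def2-TZVP//B3LYP-D3(BJ)/def2-SVP in the gas phase. The blind forecast of 23.0 kcal/mol for the barrier in electronic energy with zero-point energy above the reactant at its lowest located minimum at ωB97M-V/def2-TZVP//B3LYP-D3(BJ)/def2-SVP in the gas phase came out 8.9 kcal/mol too high.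

The saddle point itself carries a single imaginary frequency of 286i cm-1. The path takes the new bond to an O2-C3 distance of 1.42 Å at the product end of the path, and the optimised saddle point has an O2-C3 distance of 1.81 Å at the transition state. The forecast of 2.08 Å for O2-C3 came out 0.27 Å too long. The bond that breaks starts from an O1-C3 distance of 1.42 Å at the reactant end of the path, and the saddle point has an O1-C3 distance of 1.80 Å at the transition state. The forecast of 1.92 Å for O1-C3 came out 0.12 Å too long, which counts as a hit. O2-C3 at the transition state, 1.81 Å, and O1-C3, 1.80 Å, are about the same. O2-C3 makes up 49% of the stretching of the two forming and breaking bonds in the imaginary mode, and O1-C3 makes up 51% of the stretching of the two forming and breaking bonds in the imaginary mode.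

The next matter is how far each bond has come. By bond order is meant the Wiberg bond order in the IAO basis, by charge the IAO charge, at B3LYP-D3(BJ)/def2-SVP. The two bonds at C3 stand at an O2-C3 bond order of 0.41 at the transition state and an O1-C3 bond order of 0.42. Along the bridge the calculation has a C7-C9 bond order of 1.41 and a C9-C8 bond order of 1.28. The two bonds to the oxygens of the bridge stand at a C8-O1 bond order of 1.47 and an O2-C7 bond order of 1.41. O2-C3 has made 43% of its change in bond order, and O1-C3 has made 56% of its change in bond order. The two forming and breaking bonds have made 50% of their change in bond order on average. The pair shows a synchronicity of 0.86 at the transition state. As to where the saddle point sits on the path, the blind forecast that the transition state would be early does not hold: the transition state is central.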